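`C[S@:9](=[O:7])[C:5](C)(CC1OCCO1)[CH3:1]`

As drawn, the sulfur S9 and the methyl carbon C1 both sit on C5 in `C[S@:9](=[O:7])[C:5](C)(CC1OCCO1)[CH3:1]>>C[S:9][OH:7].C[C:5](CC1OCCO1)=[CH2:1]`. The step drawn here, read from left to right, is a sulfoxide syn elimination. S9 carries a methyl group, the oxygen O7 and C5, and the configuration at sulfur is specified in the drawing. C5 bears four groups: S9, the methyl carbon C1 with its hydrogen H1, a second methyl group, and a methylene group that links it to a dioxolane ring. That ring has five atoms, two of them oxygen, and the methylene group is attached to the ring carbon between those two oxygens. The new bond H1-O7 forms. The bond H1-C1 breaks, and H1 passes from C1 to O7. The bond C5-S9 breaks. The bond C1-C5 rises to a double bond, and the bond S9-O7 drops to a single bond. Two product molecules result. One is methanesulfenic acid, in which S9 is bound to a methyl group and to O7, and O7 to H1. The other is an alkene in which C5 bears a methyl group and the methylene group of the dioxolane side chain, with C1 as its methylene end. As its zero a barrier has the reactant at its lowest located minimum; the level is B3LYP-D3(BJ)/def2-SVP throughout, and the kind of energy is electronic; every structure stays as optimised in the gas phase; a solvent model changes the energy alone. The barrier of this step is 24.4 kcal/mol in the gas phase, 26.0 kcal/mol in a conductor-like polarizable continuum model of acetonitrile; that makes a shift of +1.6 kcal/mol. Among the steps counted for the class, 127 in all, the barrier shifts by a median of +2.0 kcal/mol, in eight of ten steps by +0.8 kcal/mol to +3.0 kcal/mol; this step, itself not counted, lies within that span. If a further step of this class is in question, add 2.0 kcal/mol to the value in the gas phase, and the result estimates that step's barrier in the conductor-like model of acetonitrile, plus or minus 1.2 kcal/mol, the farthest that the span runs from its median; the margin tells how well the one medium's barrier can stand in for the other's, nothing on the continuum model's accuracy; with 1.2 kcal/mol of margin on 2.0 kcal/mol, eight cases of ten share the sign of the shift, while its size runs from +0.8 kcal/mol to +3.0 kcal/mol: which way is settled, how far is not. Worked through for this step, 24.4 kcal/mol plus 2.0 kcal/mol equals 26.4 kcal/mol, and the calculation in the conductor-like model of acetonitrile has 26.0 kcal/mol; the gap, 0.4 kcal/mol, lies inside the margin; the barrier in the gas phase, left as it is, lies 1.6 kcal/mol from the value computed in the conductor-like model of acetonitrile. On the same geometries the more reliable ωB97M-V/def2-TZVP gives this step a gas-phase barrier of 34.6 kcal/mol.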